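We start from the reaction as drawn: `[H]/[N:7]=[CH:3]\C(=O)C=O.[OH2:4]>>O=CC(=O)[CH2:3][NH:7][OH:4]`. An imine whose carbon sits beside a ketone and an aldehyde meets one water molecule, and the product is a hydroxylamine on a methylene group. C3-H4 and N7-O4 form, O4-H4 breaks, and the reacting atoms close a ring of four at the transition state. Is it at the transition state, of the three places on the path, that the imine carbon is most negative?

For the starting point of that path, the reactant end of the path is one complex in which the two partners lie side by side.

Reactant end of the path, transition state, product end: in that order, the named atoms' IAO charges, at B3LYP-D3(BJ)/def2-SVP, in e: H4 0.34, 0.30, 0.16; O4 -0.68, -0.44, -0.47; N7 -0.35, -0.19, -0.23; C3 -0.01, -0.29, -0.18.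

C3 is the imine carbon, the one bonded to the ketone carbon, and of the three places it is at the transition state that C3 is most negative: by 0.28 e against the reactant end of the path, by 0.11 e against the product end. O4 is the oxygen of water, bonded at the start to two hydrogens, and the largest shift toward positive charge among the named atoms on the way to the transition state is O4's: 0.24 e.

Again reactant end, transition state, product end of the path: the Wiberg orders (IAO basis, at B3LYP-D3(BJ)/def2-SVP) of the bonds that change: C3-H4 0.00, 0.39, 0.93; N7-O4 0.02, 0.75, 0.98; O4-H4 0.89, 0.45, 0.00; C3-N7 1.97, 1.15, 1.03.

N7-O4 joins the imine nitrogen to the water oxygen, C3-H4 puts the water hydrogen on the imine carbon, and at the transition state N7-O4, which forms, has gone through 76% of its change in bond order, the most among the bonds that form or break, and C3-H4, which forms, through 42%, the least. A synchronicity of 1 would mean that the bonds that form or break (C3-H4, N7-O4 and O4-H4) have all gone through the same share of their change in bond order at the transition state; it is 0.82, and the bonds that only change their order are not counted in it.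

Added up over the changing bonds that end at one atom, the Wiberg orders at the reactant end of the path, at the transition state and at the product end come to: C3 (C3-H4 and C3-N7): 1.97, 1.54, 1.96, lowest at the transition state; O4 (N7-O4 and O4-H4): 0.91, 1.20, 0.98, highest at the transition state.

Lowest at the transition state, by 0.10 or more against both ends, in 95, neither lowest nor highest by that much in 5, highest in 0: that is how the sum of the orders of an atom's changing bonds stands in every 100 named atoms, in the steps computed for this set as this one was, that have two or more such bonds and are more negative at the transition state than at either end of the path; C3 is among the 95 with the lowest sum at the transition state.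

For the four-membered ring of C3, N7, O4 and H4 the calculation gives a 69.2 kcal/mol barrier in electronic energy above the separated molecules at ωB97M-V/def2-TZVP//B3LYP-D3(BJ)/def2-SVP in the gas phase.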